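`Fc1cc(F)cc(C[S@@H+:9][SiH2-:8])c1`

A benzyl group with two ring fluorine atoms, each meta to the methylene carbon, stands on the sulfur atom S9 of the reactant. Next to S9 lies the silicon atom Si8, which bears two hydrogens, and the reacting hydrogen H9 stands on S9. The step as drawn is `Fc1cc(F)cc(C[S@@H+:9][SiH2-:8])c1>>Fc1cc(F)cc(C[S:9][SiH3:8])c1`. As drawn, from left to right, this step is a shift of a hydrogen from sulfur to silicon in the Lewis adduct of a silylene with a single thiol molecule, the second half of the insertion into the S-H bond, computed in the gas phase. The reactant is a charge-separated adduct: S9 bears a formal positive charge and Si8 a formal negative charge. The product is a neutral silyl sulfide with no formal charge on any atom. One bond is new on the product side, Si8-H9, and one is gone, S9-H9. Si8 has three bonds in the reactant and four in the product, and S9 has three bonds in the reactant and two in the product. Electron counting gives Si8 one unshared pair in the reactant and none in the product; S9 has one unshared pair in the reactant and two in the product. The labelled reactant has a stereo mark at S9, with three different substituents there; the product has none at that atom. The geometries, the harmonic frequencies and the energies all come from one level, B3LYP-D3(BJ)/def2-SVP in the gas phase; both reaction energies are taken between the reactant and the product, each at its lowest located minimum, the reactant side's energy being taken off the product side's; throughout this class one molecule becomes another; ideal gases, 1 atm for each species, 298.15 K: so the free energies are defined; the entropy term is the step's change of entropy times minus the temperature, and entropy that is lost gives that term a plus sign. In electronic energy the reaction energy is -44.3 kcal/mol, in free energy -43.3 kcal/mol: this step's correction comes to +1.0 kcal/mol. By itself the entropy term is +0.5 kcal/mol: no molecule is gained or lost, so almost none of the free motion becomes vibration, or vibration free motion; the rest of the correction, +0.5 kcal/mol, is zero-point energy and thermal enthalpy. Across all classes, over 17,607 computed steps in which one molecule becomes another (none larger than 26 non-hydrogen atoms), +0.1 kcal/mol is the median correction, and from -1.6 kcal/mol to +3.1 kcal/mol lie four in five; for any such step of a class not counted here the rule by the count of molecules lets the electronic reaction energy stand as the estimate; margin 3.0 kcal/mol. Within the class, over 141 counted steps, the correction has its median at +1.3 kcal/mol; +0.5 kcal/mol to +2.2 kcal/mol holds four of five; this step's own correction lies inside that range. To estimate the reaction energy in free energy of a further step of this class, add 1.3 kcal/mol to its electronic reaction energy and allow a margin of 0.9 kcal/mol (how far that range reaches from its median: at least four in five of the counted steps stay within that margin); what the margin covers is the correction's spread, not the error of a reaction energy; 0.9 kcal/mol on a median correction of 1.3 kcal/mol: more than half: what the class adds for a further step is the direction of the correction more than a number. On this step the rule by the count of molecules adds nothing: -44.3 kcal/mol against -43.3 kcal/mol computed, 1.0 kcal/mol apart, inside the count's margin of 3.0 kcal/mol. By the class's rule the estimate is -44.3 kcal/mol plus 1.3 kcal/mol, or -43.0 kcal/mol: a gap of 0.3 kcal/mol to the computed -43.3 kcal/mol, inside that rule's margin of 0.9 kcal/mol; on this step the class's rule is the closer of the two.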